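Look at the bonds in `C[C:8](C(F)F)=[CH2:6].C[C:5](=[O:3])[O:10][OH:9]>>C[C@@:8]1(C(F)F)[CH2:6][O:9]1.C[C:5]([OH:3])=[O:10]`: C6-O9, C8-O9 and H9-O3 have to be made, O9-H9 and O9-O10 have to be broken. As drawn, from left to right, this step is an epoxidation of an alkene by a peracid (the Prilezhaev reaction).

Read it the way you read any scheme. In `C[C:5](=[O:3])[O:10][OH:9]`, O9 stands between O10 and H9. In `C[C@@:8]1(C(F)F)[CH2:6][O:9]1`, O9 is bonded to C6 and C8, closing a three-membered ring. C6-C8 drops to a single bond. H9 ends up on O3, C5-O3 drops to a single bond, and O10-C5 rises to a double bond, which leaves `CC(=O)O` as the by-product. As someone who plans reactions, I have two plain questions. How high is the barrier to all this? And how far does that number differ from one level to another on the same structures?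

The saddle point and the minima on both sides were optimised at B3LYP-D3(BJ)/def2-SVP, and each other level is a single point on those geometries. The level is B3LYP-D3(BJ)/def2-SVP in the gas phase, the energies are given in electronic energy and a barrier is counted from the separated molecules, unless something else is named. On that footing the calculation puts the step at a 14.2 kcal/mol barrier at B3LYP-D3(BJ)/def2-SVP in the gas phase, in electronic energy, above the separated molecules. Changing the basis set, the same structures come out with a 16.4 kcal/mol barrier at B3LYP-D3(BJ)/def2-TZVP//B3LYP-D3(BJ)/def2-SVP in the gas phase, in electronic energy, above the separated molecules. A second functional brings a 17.5 kcal/mol barrier at PBE0-D3(BJ)/def2-SVP//B3LYP-D3(BJ)/def2-SVP in the gas phase, in electronic energy, above the separated molecules. A third functional brings a 24.0 kcal/mol barrier at ωB97X-D/def2-SVP//B3LYP-D3(BJ)/def2-SVP in the gas phase, in electronic energy, above the separated molecules. Keeping that third functional and changing the basis set, the structures come out with a 23.1 kcal/mol barrier at ωB97X-D/6-311+G(d,p)//B3LYP-D3(BJ)/def2-SVP in the gas phase, in electronic energy, above the separated molecules.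

Now the reaction energies, products against starting materials, in the same sequence of levels. The geometry's own level has a reaction energy of -48.6 kcal/mol at B3LYP-D3(BJ)/def2-SVP in the gas phase, in electronic energy, between the separate, relaxed molecules of the two sides. Changing the basis set gives a reaction energy of -45.5 kcal/mol at B3LYP-D3(BJ)/def2-TZVP//B3LYP-D3(BJ)/def2-SVP in the gas phase, in electronic energy, between the separate, relaxed molecules of the two sides. The second functional gives a reaction energy of -53.9 kcal/mol at PBE0-D3(BJ)/def2-SVP//B3LYP-D3(BJ)/def2-SVP in the gas phase, in electronic energy, between the separate, relaxed molecules of the two sides. Then comes a reaction energy of -54.4 kcal/mol at ωB97X-D/def2-SVP//B3LYP-D3(BJ)/def2-SVP in the gas phase, in electronic energy, between the separate, relaxed molecules of the two sides. Last stands a reaction energy of -52.5 kcal/mol at ωB97X-D/6-311+G(d,p)//B3LYP-D3(BJ)/def2-SVP in the gas phase, in electronic energy, between the separate, relaxed molecules of the two sides.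

That leaves the second question: how far does each barrier lie from the one at the geometry's own level? Start with the change of basis set: with B3LYP-D3(BJ)/def2-SVP as the reference, B3LYP-D3(BJ)/def2-TZVP//B3LYP-D3(BJ)/def2-SVP gives a barrier, counted from the separated molecules, that is 2.2 kcal/mol higher, in electronic energy in the gas phase. For the second functional, with B3LYP-D3(BJ)/def2-SVP as the reference, PBE0-D3(BJ)/def2-SVP//B3LYP-D3(BJ)/def2-SVP gives a barrier, counted from the separated molecules, that is 3.3 kcal/mol higher, in electronic energy in the gas phase. For the third functional, with B3LYP-D3(BJ)/def2-SVP as the reference, ωB97X-D/def2-SVP//B3LYP-D3(BJ)/def2-SVP gives a barrier, counted from the separated molecules, that is 9.8 kcal/mol higher, in electronic energy in the gas phase. And with that functional's other basis set, with B3LYP-D3(BJ)/def2-SVP as the reference, ωB97X-D/6-311+G(d,p)//B3LYP-D3(BJ)/def2-SVP gives a barrier, counted from the separated molecules, that is 8.9 kcal/mol higher, in electronic energy in the gas phase.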